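`Cl[C:3]([CH:8]=[CH2:2])=[CH2:6].Fc1ccc(C[CH:9]=[O:1])cc1`

Both members carry one group on C3, a chlorine in the chloro member and a methyl group in the methyl member. The chloro member runs as `Cl[C:3]([CH:8]=[CH2:2])=[CH2:6].Fc1ccc(C[CH:9]=[O:1])cc1>>Fc1ccc(C[C@@H:9]2[CH2:6][C:3](Cl)=[CH:8][CH2:2][O:1]2)cc1`, from `[CH2:2]=[CH:8][C:3](=[CH2:6])Cl` and `[O:1]=[CH:9]Cc1ccc(F)cc1` to `Fc1ccc(C[C@@H:9]2[CH2:6][C:3](Cl)=[CH:8][CH2:2][O:1]2)cc1`. The methyl member starts from `[CH2:2]=[CH:8][C:3](=[CH2:6])C` and meets the same aldehyde. In each reaction C6-C9 forms and C2-O1 forms. The product ring has six members: O1, C2, C8, C3, C6 and C9. C3-C8 rises to a double bond, while C6-C3 and C8-C2 each drop to a single bond, and C9-O1 drops to a single bond as well. C3 forms no new bond of its own. It stands next to C6, one of the two chain ends that do.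

The forecaster reasoned that a methyl group on C3 would raise the filled frontier orbital of the diene and concentrate density at C6. A chloro group on C3 should lower that orbital through inductive withdrawal and make the diene a weaker nucleophile toward C9. The forecaster concluded that the methyl member would have the lower barrier and guessed a size for the gap.

What follows is electronic energy at ωB97M-V/def2-TZVP on geometries from B3LYP-D3(BJ)/def2-SVP in the gas phase, with each barrier counted from the separated molecules, wherever nothing else is named. As to the direction of the effect, the blind forecast that the methyl member would have the lower barrier does not hold: the barrier in electronic energy above the separated molecules at ωB97M-V/def2-TZVP//B3LYP-D3(BJ)/def2-SVP in the gas phase for the methyl member, 24.6 kcal/mol, is higher than that for the chloro member, 23.3 kcal/mol. The blind forecast of 2.0 kcal/mol for the gap by which the methyl member would lie below the other, both barriers taken in electronic energy above the separated molecules at ωB97M-V/def2-TZVP//B3LYP-D3(BJ)/def2-SVP in the gas phase, came out 3.3 kcal/mol too large. Set side by side, the barrier in electronic energy above the separated molecules at ωB97M-V/def2-TZVP//B3LYP-D3(BJ)/def2-SVP in the gas phase of the chloro member lies 1.3 kcal/mol below that of the methyl member. For comparison, the barrier in electronic energy above the separated molecules at B3LYP-D3(BJ)/def2-SVP in the gas phase for the methyl member, 18.7 kcal/mol, is higher than that for the chloro member, 16.8 kcal/mol.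

Each transition state can now be read bond by bond. The group stands on C3, joined to C6. The next bond to ask about is C6-C9. In the calculation, C6-C9 at the transition state of the chloro member, 2.07 Å, is longer than that bond at the transition state of the methyl member, 2.03 Å. At the other end of the chain, C2 meets O1, and C2-O1 at the transition state of the methyl member, 2.07 Å, is longer than that bond at the transition state of the chloro member, 2.01 Å. By bond order is meant the Wiberg bond order in the IAO basis, by charge the IAO charge, at B3LYP-D3(BJ)/def2-SVP. The transition state is central in both members. Among the reacting carbons, the two members are about the same in the charge on C6, the charge on C2 and the charge on C9, all at the transition state. On the oxygen the calculation has O1 with a charge of -0.46 e at the transition state of the methyl member beside O1 with a charge of -0.44 e at the transition state of the chloro member. At the end of the step, the reaction energy in electronic energy between the separate, relaxed molecules of the two sides at ωB97M-V/def2-TZVP//B3LYP-D3(BJ)/def2-SVP in the gas phase for the methyl member, -29.2 kcal/mol, and that for the chloro member, -29.8 kcal/mol, are about the same.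

Does the barrier go along with the C2-O1 distance at the transition state?

In this pair the lower barrier in electronic energy above the separated molecules at ωB97M-V/def2-TZVP//B3LYP-D3(BJ)/def2-SVP in the gas phase goes with the shorter C2-O1 distance at the transition state.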